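`C1C[N+:7]([O-:6])=[CH:1]C1.C[C:3](C)=[CH:2]C(F)(F)F`

The question is how exchanging the trifluoromethyl group on C2 for a nitro group alters the cycloaddition of a cyclic nitrone to a trisubstituted alkene.

In the first member, drawn as `C1C[N+:7]([O-:6])=[CH:1]C1.C[C:3](C)=[CH:2]C(F)(F)F>>C[C:3]1(C)[O:6][N:7]2CCC[C@H:1]2[C@@H:2]1C(F)(F)F`, the alkene carbon C3 bears two methyl groups, and the alkene carbon C2 bears one hydrogen and the trifluoromethyl group. The second member uses `C[C:3](C)=[CH:2][N+](=O)[O-]`, where the nitro group stands on that same C2. The other partner in both is `[O-:6][N+:7]1=[CH:1]CCC1`, a five-membered ring in which N7 carries O6 and is double-bonded to C1. C1-C2 forms and O6-C3 forms, C2-C3 drops to a single bond, C1-N7 drops to a single bond, and the new ring holds O6, N7, C1, C2 and C3. So the varied group sits on an atom that gains a bond. Both members are taken along the exo path.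

The forecaster assumed that the surroundings of the two transition states would be nearly identical. The forecaster reasoned that a nitrone should react fastest with an alkene whose vacant orbital is low. It expected the nitro group to pull that orbital down sharply by conjugation. The trifluoromethyl group was expected to withdraw by induction alone and to lower that orbital modestly. The forecaster concluded that the nitro member would have the clearly lower barrier and that the gap between the two barriers would be clear.

What follows is electronic energy at ωB97M-V/def2-TZVP on geometries from B3LYP-D3(BJ)/def2-SVP in the gas phase, with each barrier counted from the separated molecules, wherever nothing else is named. The blind forecast that the nitro member would have the lower barrier holds: the barrier in electronic energy above the separated molecules at ωB97M-V/def2-TZVP//B3LYP-D3(BJ)/def2-SVP in the gas phase for the trifluoromethyl member, 8.8 kcal/mol, is higher than that for the nitro member, 4.9 kcal/mol. In the calculation, the barrier in electronic energy above the separated molecules at ωB97M-V/def2-TZVP//B3LYP-D3(BJ)/def2-SVP in the gas phase of the nitro member lies 3.9 kcal/mol below that of the trifluoromethyl member. The blind forecast of 5.0 kcal/mol for the gap by which the nitro member would lie below the other, both barriers taken in electronic energy above the separated molecules at ωB97M-V/def2-TZVP//B3LYP-D3(BJ)/def2-SVP in the gas phase, came out 1.1 kcal/mol too large, which counts as a hit.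

Next come the two transition states, taken bond by bond and atom by atom. By bond order is meant the Wiberg bond order in the IAO basis, by charge the IAO charge, at B3LYP-D3(BJ)/def2-SVP. The varied group stands on C2. The bonds to ask about are then C1-C2, which closes at that atom, and O6-C3, which closes at its neighbour. For the pair of forming bonds, the mean share of their change in bond order that the two forming bonds have made at the transition state of the trifluoromethyl member, 39%, and that at the transition state of the nitro member, 44%, are about the same. Bond by bond, O6-C3 and C1-C2 are about equally far along at the transition state of the trifluoromethyl member. As a measure of how evenly the two bonds change, the synchronicity at the transition state of the nitro member, 0.84, is smaller than that at the transition state of the trifluoromethyl member, 0.98. Where each structure stands on its path is a separate question. The transition state of the trifluoromethyl member is early, and the transition state of the nitro member is central.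

The charges come next, beginning at the atom that bears the varied group. At that atom, the charge on C2 at the transition state of the nitro member, -0.19 e, is more positive than that at the transition state of the trifluoromethyl member, -0.28 e. The alkene neighbour appears as C3 with a charge of 0.13 e at the transition state of the trifluoromethyl member, beside C3 with a charge of 0.15 e at the transition state of the nitro member. On the nitrone side the two reacting atoms appear as C1 with a charge of -0.02 e at the transition state of the trifluoromethyl member and O6 with a charge of -0.43 e. The same two atoms appear as C1 with a charge of 0.00 e at the transition state of the nitro member and O6 with a charge of -0.41 e.

Then comes the end of the step, with the new ring closed. The reaction energy in electronic energy between the separate, relaxed molecules of the two sides at ωB97M-V/def2-TZVP//B3LYP-D3(BJ)/def2-SVP in the gas phase for the trifluoromethyl member, -36.8 kcal/mol, and that for the nitro member, -36.3 kcal/mol, are about the same. One more pair of barriers remains, and it closes the answer. The barrier in electronic energy above the separated molecules at B3LYP-D3(BJ)/def2-SVP in the gas phase for the nitro member, 0.9 kcal/mol, is lower than that for the trifluoromethyl member, 3.0 kcal/mol.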